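The ring in which the bonds change can be read off the reaction as drawn: `CO/[CH:6]=[CH:8]/[CH:2]=[CH:1]/C.c1coc([CH:7]=[O:5])n1>>CO[C@@H:6]1[CH:8]=[CH:2][C@H:1](C)[C@@H:7](c2ncco2)[O:5]1`. The step drawn here, read from left to right, is a hetero-Diels-Alder reaction of a diene with a heterodienophile. Six atoms make up that ring at the transition state, which the calculation has as exo: C1, C2, C8 and C6 from the chain, C7 and O5 from the aldehyde group. C1 carries the methyl group, C6 carries the methoxy group, and C7 carries the five-membered ring with its nitrogen and oxygen. Two bonds form, C1-C7 and C6-O5. C7-O5 drops to a single bond, C1-C2 drops to a single bond, C8-C6 drops to a single bond, and C2-C8 rises to a double bond. The product is a six-membered ring with one oxygen in it.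

All of that comes from the drawing. What it leaves open is a number. How high is the saddle point of this step? High above what? And does the figure stay the same when the method or the surroundings change?

Energies are given in electronic energy at ωB97M-V/def2-TZVP//B3LYP-D3(BJ)/def2-SVP in the gas phase and a barrier is counted from the separated molecules, unless something else is named. For this step the calculation gives a 17.0 kcal/mol barrier in electronic energy above the separated molecules at ωB97M-V/def2-TZVP//B3LYP-D3(BJ)/def2-SVP in the gas phase.

A sceptic asks at once what that zero is. Separated molecules are one possible start; the two partners can also lie together in a complex, a minimum of its own. From that start the same saddle point carries a 21.9 kcal/mol barrier in electronic energy above the complex of the two partners at ωB97M-V/def2-TZVP//B3LYP-D3(BJ)/def2-SVP in the gas phase.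

How wide is the gap between the two zeros at the method that produced the geometries? Counted from the complex of the two partners the barrier in electronic energy at B3LYP-D3(BJ)/def2-SVP in the gas phase is 7.0 kcal/mol higher than counted from the separated molecules. The depth of the complex is no sharp number here: in a double-zeta basis close partners borrow each other's basis functions, and that lowers both the complex and the transition state by a few kcal/mol against the separated molecules.

The next thing to know is what the method does to the figure, with every geometry held as it is. The barrier in electronic energy above the separated molecules in the gas phase, always with the saddle point and the minima on both sides as optimised at B3LYP-D3(BJ)/def2-SVP, comes to 12.9 kcal/mol at B3LYP-D3(BJ)/def2-SVP, 15.8 kcal/mol at M06-2X/6-311+G(d,p), 17.6 kcal/mol at M06-2X/def2-TZVP and 17.0 kcal/mol at ωB97M-V/def2-TZVP. Set against the first value in that row, in electronic energy in the gas phase, the change from B3LYP-D3(BJ)/def2-SVP to M06-2X/6-311+G(d,p)//B3LYP-D3(BJ)/def2-SVP raises the barrier, counted from the separated molecules, by 2.9 kcal/mol. Set beside the same value, in electronic energy in the gas phase, the change from B3LYP-D3(BJ)/def2-SVP to M06-2X/def2-TZVP//B3LYP-D3(BJ)/def2-SVP raises the barrier, counted from the separated molecules, by 4.7 kcal/mol.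

What remains is the surroundings of the molecules, taken here as two solvents with two continuum models each. At B3LYP-D3(BJ)/def2-SVP, in electronic energy, a conductor-like polarizable continuum model of acetonitrile in place of the gas phase moves the barrier, counted from the separated molecules, by 0.9 kcal/mol: the two values count as about the same. Under the second model of that solvent, at B3LYP-D3(BJ)/def2-SVP, in electronic energy, the SMD (solvation model based on density) continuum model of acetonitrile in place of the gas phase raises the barrier, counted from the separated molecules, by 1.1 kcal/mol. The other solvent comes next: at B3LYP-D3(BJ)/def2-SVP, in electronic energy, a conductor-like polarizable continuum model of toluene in place of the gas phase moves the barrier, counted from the separated molecules, by 0.5 kcal/mol: the two values count as about the same. Its second model completes the set: at B3LYP-D3(BJ)/def2-SVP, in electronic energy, the SMD (solvation model based on density) continuum model of toluene in place of the gas phase raises the barrier, counted from the separated molecules, by 1.2 kcal/mol.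

Where does the step lead? The step shows a reaction energy that comes to -23.3 kcal/mol in electronic energy between the minima at the two ends of the path at ωB97M-V/def2-TZVP//B3LYP-D3(BJ)/def2-SVP in the gas phase. The same step shows a reaction energy that comes to -16.3 kcal/mol in electronic energy between the minima at the two ends of the path at B3LYP-D3(BJ)/def2-SVP in the gas phase.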